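The bonds you have to make and break can be read straight off `C/[N+:5]([CH2-:2])=[CH:8]/C#N.FC(F)(F)C(F)(F)[CH:3]=[CH2:6]>>C[N:5]1[CH2:2][CH2:6][C@@H:3](C(F)(F)C(F)(F)F)[C@H:8]1C#N`: C8-C3 forms, C2-C6 forms, and C3-C6 and N5-C8 each drop to a single bond. Does anything break outright? As drawn, nothing does: two new bonds form and no bond is lost.

What are you looking at on the left? That partner is an azomethine ylide. N5 carries a formal plus charge and a methyl group. C2 is a methylene end with a formal minus charge, and C8 carries one hydrogen and the cyano group and is tied to N5 by a double bond.

And on the right? That partner is a terminal alkene with the double bond C3-C6: C6 is the methylene end, and C3 carries the pentafluoroethyl group.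

Now follow the labels across the arrow. C2, the methylene end of the ylide, joins C6, the methylene end of the alkene, and C8 joins C3, so the two partners are linked at both ends. What ring do you get? Count it in the product: N5, C2, C6, C3 and C8 make a five-membered ring, a pyrrolidine. The formal charges are gone there, N5 keeps its methyl group, C8 keeps the cyano group, and C3 keeps the pentafluoroethyl group, so these two groups stand on neighbouring ring carbons. C3 and C8 are the two stereocentres as drawn. The step passes through a transition state of exo shape.

How high is the barrier of that step?

Energies are electronic, at B3LYP-D3(BJ)/def2-SVP; the barrier is counted from the complex of the two partners; each number in a solvent rests on single points at the gas-phase geometries and is set against the gas phase; 0.5 kcal/mol or less counts as about the same. The calculation finds a barrier of 5.5 kcal/mol in the gas phase for this step. The conductor-like model lowers the barrier by 1.9 kcal/mol in acetonitrile and lowers it by 0.9 kcal/mol in toluene. SMD lowers the barrier by 2.2 kcal/mol in acetonitrile and lowers it by 0.9 kcal/mol in toluene. For each solvent the two continuum models, the conductor-like one and SMD, give barriers within 0.5 kcal/mol of each other. By charge is meant the IAO charge. The labelled atoms are N5, C2 and C8 of the ylide and C3 and C6 of the alkene: C8-C3 and C2-C6 are the new bonds between them, and C3-C6 and N5-C8 each drop to a single bond. At the transition state the labelled atoms bear about as much charge, signs aside, as at the reactant end of the path. Of every 100 steps computed alike whose labelled atoms bear about as much charge, signs aside, at the transition state, acetonitrile in the conductor-like model lowers the barrier in 51, leaves it about the same in 33 and raises it in 16: this step is one of the 51 with the lower barrier; in SMD acetonitrile lowers this step's barrier.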